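Look at the bonds first, in this step: `c1c(c2c([n:3]c1)n(-c1ccc(F)cc1)nc2C)-c1ccc(O)c(OC)c1.[CH3:7][Br:5]>>[CH3:7][n+:3]1c2c(c(cc1)-c1cc(OC)c(cc1)O)c(C)nn2-c1ccc(cc1)F.[Br-:5]`. You have two bonds to watch: N3-C7 forms and C7-Br5 breaks. The change drawn is a substitution of halide by a pyridine-type ring nitrogen. Now read the drawings with me. C7 is the methyl carbon of the bromomethane, and N3 is an uncharged ring nitrogen of the substrate, bonded to two ring carbons. In the product N3 carries C7 as a third neighbour and a formal positive charge, and Br5 stands alone as bromide with a formal negative charge. So what is open? How high is the barrier of this step? And if a colleague quotes you one number for it, which kind of energy is meant, and where does the count begin? You will meet several numbers for one saddle point, all of them correct.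

Fix the convention for today: the zero is the separated molecules, with gas-phase electronic energy, except where stated. Structures and energies were taken from OrbMol v2 (a neural network potential). So how high is it? The calculation places the saddle point at a barrier of 29.5 kcal/mol in electronic energy above the isolated molecules. The barrier comes from a single starting conformer.

Now change the kind of energy, and go to free energy with low modes after Grimme. What does that treatment do? Each vibration's entropy lies between that of a harmonic oscillator and that of a free rotor, the softer the vibration, the closer to the rotor, while zero-point energy and enthalpy stay harmonic. The barrier from the isolated molecules goes up by 12.3 kcal/mol when free energy (1 atm, 298 K, low modes after Grimme) is used instead of electronic energy. You then quote a barrier of 41.8 kcal/mol in free energy above the separate molecules.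

Next, where does the count begin? With two partners you have a choice of two zeros, and you must say which one you mean. Counting from the complex of both partners instead of the separate molecules adds 4.6 kcal/mol to the electronic barrier. For the electronic energy you then write a barrier of 34.1 kcal/mol in electronic energy above the complex of both partners. For the free energy you write a barrier of 35.6 kcal/mol in free energy above the two partners' complex. The potential approximates ωB97M-V/def2-TZVPD.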